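`C[C:2](=[CH:6][CH-:9][N+:4](c1ccc([N+](=O)[O-])cc1)=[CH2:7])[CH3:8]>>C[C:2](/[CH:6]=[CH:9]\[N:4](c1ccc([N+](=O)[O-])cc1)[CH3:7])=[CH2:8]`

`COC(=O)C[N+:4](=[CH2:7])[CH-:9][CH:6]=[C:2](C)[CH3:8]>>COC(=O)C[N:4]([CH3:7])/[CH:9]=[CH:6]\[C:2](C)=[CH2:8]`

One class holds both reactions shown: taken from left to right as drawn, either one is a [1,6] shift of hydrogen from a methyl group, cis to the dipole on the far carbon of the vinyl group, to the methylene end of a vinyl azomethine ylide, giving an N-methyl-1-aminodiene.

The reacting skeleton is the same in the 4-nitrophenyl member and the (methoxycarbonyl)methyl member. On each left-hand side, N4 bears a formal positive charge, with a double bond to the methylene carbon C7 and a single bond to C9, which bears a formal negative charge. C9 is joined to C6, C6 is double-bonded to C2, and C2 carries two methyl groups, one of which is C8 with its hydrogen H8. Each right-hand side is an aminodiene in which N4 and C9 carry no formal charge. The new bond on the right-hand side is H8-C7, and C7 is there a methyl carbon. H8-C8 is gone, and C8 is there a methylene end. C8-C2 rises to a double bond, as does C6-C9. C2-C6 drops to a single bond, as does N4-C7. The one group that is changed stands on N4, an atom whose bonds change, on both sides of each reaction. In the 4-nitrophenyl member, a benzene ring is bound to N4 through one ring carbon, and the nitro group stands on the ring carbon opposite. In the (methoxycarbonyl)methyl member, a methylene carbon is bound to N4, and that carbon carries the methyl ester group.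

For both members the reaction energy is taken between the reactant and the product, each at its lowest located minimum, right-hand side less left-hand side; which member has the lower, that is the more negative, reaction energy is said only for differences above 1.0 kcal/mol; neither the kind of energy nor the medium changes: each number is an electronic reaction energy in the gas phase; the structures of reactants and products were optimised once, at B3LYP-D3(BJ)/def2-SVP, and both levels use them.

Taken at B3LYP-D3(BJ)/def2-SVP, the reaction energy is -28.4 kcal/mol in the 4-nitrophenyl member's case and -23.9 kcal/mol in the (methoxycarbonyl)methyl member's; the two differ by 4.5 kcal/mol, with the 4-nitrophenyl member the lower.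

The reaction energies at ωB97M-V/def2-TZVP are -33.2 kcal/mol (the 4-nitrophenyl member) and -29.9 kcal/mol (the (methoxycarbonyl)methyl member): a difference of 3.3 kcal/mol, and the 4-nitrophenyl member lies lower.

The difference, the (methoxycarbonyl)methyl member's reaction energy less the 4-nitrophenyl member's, is itself a reaction energy: that of a formal exchange, the (methoxycarbonyl)methyl member's reaction run forwards and the 4-nitrophenyl member's run backwards.

On going from B3LYP-D3(BJ)/def2-SVP to ωB97M-V/def2-TZVP the reaction energy of the 4-nitrophenyl member shifts by -4.8 kcal/mol, the one of the (methoxycarbonyl)methyl member by -6.0 kcal/mol; the difference between the two changes by 1.2 kcal/mol, from +4.5 kcal/mol to +3.3 kcal/mol.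

The count for this class covers 58 pairs built from 63 reactions: this change of level shifts a reaction energy by 4.7 kcal/mol and the difference within a pair by 0.6 kcal/mol, median sizes; in eight pairs out of ten the difference changes by at most 1.1 kcal/mol; 51 pairs can be ranked at B3LYP-D3(BJ)/def2-SVP, and at ωB97M-V/def2-TZVP the ranking is unchanged in 48, reversed in none and lost, as too close, in 3; this pair was itself counted for the class.

For one more pair from the class, the difference at B3LYP-D3(BJ)/def2-SVP is kept as the estimate at ωB97M-V/def2-TZVP, with 1.1 kcal/mol either way covering eight cases out of ten; the lower member stays the lower in 48 of 51 pairs that can be ranked; for a single reaction energy the median shift is 4.7 kcal/mol: at least twice a difference's 0.6 kcal/mol; agreement between the two settings is counted; the accuracy of either level is a separate matter.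

This pair's own difference changes by 1.2 kcal/mol between the two settings, outside the rule's 1.1 kcal/mol; the 4-nitrophenyl member stays the lower member, at B3LYP-D3(BJ)/def2-SVP and at ωB97M-V/def2-TZVP.

How often such an estimate holds was counted on some computed cases of the class; for further cases it may hold less often.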